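Let us begin with what stands on the board: `CS[C:4](=[S:1])[O:9][CH2:8]/[CH:2]=[CH:6]/C1CC1>>CS[C:4]([S:1][C@H:6](C1CC1)[CH:2]=[CH2:8])=[O:9]`. C4 carries the methylthio group, S1 and O9. O9 is bonded to the methylene carbon C8, C8 is joined to C2, and C2 is double-bonded to C6, which bears the cyclopropyl ring.

Reading across the arrow, S1-C6 forms and O9-C8 breaks. C4-O9 rises to a double bond, and S1-C4 drops to a single bond. C8-C2 rises to a double bond, and C2-C6 drops to a single bond.

The step drawn here, read from left to right, is a [3,3] rearrangement of an O-allylic thiono compound to the S-allylic thiolo compound, drawn as one step.

We have one saddle point to discuss, and several questions to put to it. How high is it? Does that height depend on the kind of energy we quote? From where do we count it? In the calculation the reacting atoms form a ring of six atoms, in a boat.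

For a first number we fix the convention: here the level is ωB97M-V/def2-TZVP//B3LYP-D3(BJ)/def2-SVP in the gas phase, energies are told in electronic energy and a barrier is measured from the reactant at its lowest located minimum, save where something else is named. We start with the bare electronic energy, which gives a barrier of 28.9 kcal/mol above the reactant at its lowest located minimum, in electronic energy at ωB97M-V/def2-TZVP//B3LYP-D3(BJ)/def2-SVP in the gas phase.

Zero-point energy is the vibrational energy a molecule keeps even in its lowest vibrational state. With that term included, we arrive at a barrier of 27.1 kcal/mol above the reactant at its lowest located minimum, in electronic energy with zero-point energy at ωB97M-V/def2-TZVP//B3LYP-D3(BJ)/def2-SVP in the gas phase. Enthalpy is the next kind, and here we write a barrier of 27.0 kcal/mol above the reactant at its lowest located minimum, in enthalpy at ωB97M-V/def2-TZVP//B3LYP-D3(BJ)/def2-SVP in the gas phase. Free energy comes next, with a barrier of 27.5 kcal/mol above the reactant at its lowest located minimum, in free energy (harmonic, 1 atm) at ωB97M-V/def2-TZVP//B3LYP-D3(BJ)/def2-SVP in the gas phase. Now we change the treatment of the low modes, and the calculation has a barrier of 27.3 kcal/mol above the reactant at its lowest located minimum, in free energy (low modes after Grimme, 1 atm) at ωB97M-V/def2-TZVP//B3LYP-D3(BJ)/def2-SVP in the gas phase.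

What of the standard state? For the harmonic free energy we write a barrier of 27.5 kcal/mol above the reactant at its lowest located minimum, in free energy (harmonic, 1 M) at ωB97M-V/def2-TZVP//B3LYP-D3(BJ)/def2-SVP in the gas phase. For the low modes after Grimme we write a barrier of 27.3 kcal/mol above the reactant at its lowest located minimum, in free energy (low modes after Grimme, 1 M) at ωB97M-V/def2-TZVP//B3LYP-D3(BJ)/def2-SVP in the gas phase.

Now the starting point of the count. Every number so far runs from the reactant at its lowest located minimum. The minimum at the reactant end of the path is a starting point of its own, and from it we have a barrier of 28.9 kcal/mol above the minimum at the reactant end of the path, in electronic energy at ωB97M-V/def2-TZVP//B3LYP-D3(BJ)/def2-SVP in the gas phase.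

Where does the step lead? The step ends with a -9.5 kcal/mol reaction energy between the minima at the two ends of the path, in electronic energy at ωB97M-V/def2-TZVP//B3LYP-D3(BJ)/def2-SVP in the gas phase. The calculation also has a -7.4 kcal/mol reaction energy between the minima at the two ends of the path, in electronic energy at B3LYP-D3(BJ)/def2-SVP in the gas phase.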